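I start with what is drawn. On one side stands `C[CH2:3][OH:8]`. C3 carries a methyl group and H3, and O8 on C3 carries H8. On the other side stands `CC(C)[C:9](C1CC1)=[O:2]`. C9 carries an isopropyl group and a cyclopropyl group, and O2 sits on C9 as the carbonyl oxygen.

I write the whole step down: `C[CH2:3][OH:8].CC(C)[C:9](C1CC1)=[O:2]>>C[CH:3]=[O:8].CC(C)[C@H:9](C1CC1)[OH:2]`.

As drawn, from left to right, this step is an uncatalysed transfer of two hydrogens from an alcohol to a carbonyl group.

I read the bonds off the two sides. H3-C9 forms. H8-O2 forms. H3-C3 breaks. O8-H8 breaks. C3-O8 rises to a double bond. C9-O2 drops to a single bond.

Next I ask what one would expect from these structures alone. The forecaster reasoned that both hydrogens would travel through one cyclic arrangement of C3, H3, C9, O2, H8 and O8. It expected one transition state, no intermediate and one stage.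

The forecaster reasoned that the lone pair on O8 alone would have to drive the shift of H3 with no metal or acid to polarise the carbonyl. The forecaster thought the isopropyl and cyclopropyl groups would make C9 a modest acceptor. It expected a high barrier.

The forecaster argued that a primary alcohol and a ketone going to an aldehyde and a secondary alcohol would be slightly uphill. It concluded that the transition state should sit central.

The forecaster reasoned that H8 would move between two oxygens over a short, soft path. The hydride transfer between two carbons should be the harder part. It expected H8-O2 to form ahead of H3-C9.

I have the expectations written down. I turn to the calculation. Here the level is B3LYP-D3(BJ)/def2-SVP in the gas phase, energies are told in electronic energy and a barrier is measured from the complex of the two partners, save where something else is named. The bond orders are of Wiberg's kind, in the IAO basis.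

I begin with H3-C9 and H8-O2, and I keep H3-C3 and O8-H8 beside them. 3% of the way along the stretch of the path in which the bonds change, the electronic energy at B3LYP-D3(BJ)/def2-SVP in the gas phase lies 12.7 kcal/mol above the complex of the two partners; H3-C9 measures 1.88 Å (bond order 0.05), H8-O2 measures 1.61 Å (0.12), H3-C3 measures 1.10 Å (0.89), O8-H8 measures 0.98 Å (0.76).

Where does the transition state lie? The transition state lies at 47% of the stretch of the path in which the bonds change. The blind forecast that the transition state would be central holds: early or late is judged here by the bond orders: on average the four forming and breaking bonds have come 52% of their way at the transition state (early under 40%, late over 60%), which makes it central; the place on the way, in per cent of the stretch, is a second measure.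

How high is the climb to it? The calculation gives a barrier of 36.8 kcal/mol at ωB97M-V/def2-TZVP//B3LYP-D3(BJ)/def2-SVP in the gas phase, in electronic energy, above the complex of the two partners. The path itself has a barrier of 32.6 kcal/mol at B3LYP-D3(BJ)/def2-SVP in the gas phase, in electronic energy, above the complex of the two partners. The blind forecast of 46.0 kcal/mol for the barrier in electronic energy above the complex of the two partners at B3LYP-D3(BJ)/def2-SVP in the gas phase was 13.4 kcal/mol too high.

Do the bonds change together or one after the other? The blind forecast that H8-O2 would change before H3-C9 along the path does not hold: along the path H8-O2 and H3-C9 change together. H8-O2 reaches half of its change at 46% of the stretch of the path in which the bonds change, and H3-C9 reaches half of its change at 48% of that stretch.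

In how many stages do the bonds change? The blind forecast that the path would run in one stage holds: along the path the bonds change in one stage.

I look again at H3-C3 and O8-H8, and I commit to where they stand. 99% of the way along the stretch of the path in which the bonds change, the electronic energy at B3LYP-D3(BJ)/def2-SVP in the gas phase lies 17.0 kcal/mol above the complex of the two partners; H3-C9 measures 1.11 Å (bond order 0.86), H8-O2 measures 0.98 Å (0.78), H3-C3 measures 1.83 Å (0.07), O8-H8 measures 1.71 Å (0.09). From the point at 99% of that stretch the energy has 9.4 kcal/mol yet to fall to the minimum at the product end of the path. The step carries a 7.6 kcal/mol reaction energy at B3LYP-D3(BJ)/def2-SVP in the gas phase, in electronic energy, between the minima at the two ends of the path.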